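`[H]/[N:2]=[N:9]/[N:5](C)[C:6](=O)O`

On N5 sit a methyl group and a carboxyl group, whose carbon is C6. Next to N5 stands N9, and beyond N9 stands N2, which bears a single hydrogen. The reaction as drawn is `[H]/[N:2]=[N:9]/[N:5](C)[C:6](=O)O>>[H]/[N:2]=[N+:9](\[C:6](=O)O)[N-:5]C`.

What is called its class here: steps of two public data sets, computed anew, whose bonds form, break and change in order between the same elements and in the same pattern as this one's.

What is the reactant? It is an open chain of three nitrogen atoms, in the order N2, N9, N5. N2 and N9 are joined by a double bond, and N9 and N5 by a single bond. N5 has three single bonds: to N9, to the methyl carbon and to C6. C6 carries a doubly bonded oxygen and a hydroxyl group. No atom of the reactant bears a formal charge.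

Which bonds change? As drawn, one bond breaks and one forms, and both belong to C6. The N5-C6 bond breaks. The C6-N9 bond forms. The carboxyl group therefore changes its nitrogen, from the end of the chain to the middle atom of the chain.

What stays as it was? The chain of three nitrogen atoms remains in one piece. The methyl group remains on N5 and the hydrogen remains on N2. C6 keeps its doubly bonded oxygen and its hydroxyl group. N9-N2 is drawn as a double bond on both sides of the reaction.

What is new in the product? N9 now has three neighbours, N2, N5 and C6, and bears a formal positive charge. N5 now has two neighbours, N9 and the methyl carbon, and bears a formal negative charge. The two charges are drawn on adjacent atoms, and the molecule as a whole is neutral.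

The geometries come from B3LYP-D3(BJ)/def2-SVP; the barriers, electronic energies in the gas phase, count from the minimum at the reactant end of the path.

The barrier of this step: 60.3 kcal/mol at B3LYP/def2-SVP; 60.7 kcal/mol at B3LYP-D3(BJ)/def2-SVP; the move, +0.4 kcal/mol.

The 59 steps of its class computed alike show +0.3 kcal/mol in the median for that change, eight of ten between -0.6 kcal/mol and +0.7 kcal/mol: this step lies inside that span.

The class's median move, +0.3 kcal/mol, is small: what counts on a next step of this class computed alike is the allowance: the barrier at B3LYP/def2-SVP with the median added came within 0.9 kcal/mol of the barrier at B3LYP-D3(BJ)/def2-SVP in eight of ten or more of these steps.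

On this step itself 60.3 kcal/mol with the median added gives 60.6 kcal/mol, 0.1 kcal/mol from the 60.7 kcal/mol at B3LYP-D3(BJ)/def2-SVP: within that allowance; with nothing added the two barriers lie 0.4 kcal/mol apart; this step is itself among the 59 steps counted.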